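`[CH2:5]=[CH:4]CN(C(c1n(nc(c1)C)-c1cc2ccccc2cc1F)=O)c1scc([c:6]1)/C(=N/[H])N(C)C`

The bonds to name here are C5-C6 and C5-C4, and the labels stand in the drawing: `[CH2:5]=[CH:4]CN(C(c1n(nc(c1)C)-c1cc2ccccc2cc1F)=O)c1scc([c:6]1)/C(=N/[H])N(C)C>>c1cccc2c1cc(-n1nc(cc1C(=O)N1c3[c:6]([CH2:5][CH:4]C1)c(/C(=N/[H])N(C)C)cs3)C)c(F)c2`. C5-C6 forms. C5-C4 becomes a single bond. No bond is drawn as breaking. The change drawn is an attack of an aryl radical on an allyl group that closes a six-membered ring.

The reactant carries its unpaired electron on C6, a carbon of the thiophene ring. One neighbour of C6 bears the amidine group, and the other bears the amide nitrogen. That nitrogen holds the allyl group, whose two alkene carbons are C4 and C5, with C5 as the terminal methylene carbon. The amide carbonyl links the nitrogen to a pyrazole ring bearing a fluoronaphthyl group. The new ring runs through C6, the thiophene carbon beside it, the nitrogen, the allylic methylene, C4 and C5. In the product the unpaired electron stands on C4, inside that new ring.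

How far apart are C5 and C6 in the transition structure? And how long is C5-C4 in that same structure? The computation shows C5-C6 at 2.40 Å in the transition state, beside a C5-C4 separation of 1.34 Å in the transition structure. The optimised structures on either side give a C5-C4 separation of 1.32 Å at the reactant end of the path and C5-C4 measuring 1.49 Å at the path's product end. The ring bond appears as C5-C6 measuring 1.50 Å in the path's last minimum.

How high is the climb to that transition state, and where does the step finish? On energies: barriers start from the starting minimum, as gas-phase free energy (low modes after Grimme, at 298 K and 1 atm). Both geometries and energies were obtained with a neural network potential, OrbMol v2. The calculation gives a barrier that comes to 2.7 kcal/mol. The step as a whole carries a reaction energy of -44.7 kcal/mol from the first minimum to the last. The path was traced from a single starting conformer. The potential aims to copy ωB97M-V/def2-TZVPD.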